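`F/[CH:4]=[CH:1]/[CH:9]=[CH2:6].CC(C)C(=O)[CH:8]=[CH2:5]`

Look first at the atoms that will react. C4 carries a fluorine, and C1 sits next to it. C8 carries a carbonyl group bearing an isopropyl group, and C5 sits next to it. C1, C9, C6 and C5 carry hydrogens alone. What happens when these two molecules meet? Written out, the step is `F/[CH:4]=[CH:1]/[CH:9]=[CH2:6].CC(C)C(=O)[CH:8]=[CH2:5]>>CC(C)C(=O)[C@@H:8]1[C@H:4](F)[CH:1]=[CH:9][CH2:6][CH2:5]1`.

As drawn, from left to right, this step is a Diels-Alder reaction.

Two bonds form, C6-C5 and C4-C8. C1-C4, C6-C9 and C5-C8 each drop to a single bond, and C9-C1 rises to a double bond. In the product, C4, C1, C9, C6, C5 and C8 make up a ring of six atoms.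

What could you say before any calculation? The forecaster judged the fluorine on C4 a weak perturbation. It expected a barrier like that of a simple diene adding to an enone. The forecaster reasoned that turning two pi bonds into two sigma bonds should run strongly downhill. It also expected the fluorine's move from a vinylic to a saturated carbon to make the product a little more stable still.

So how high is the climb? Unless something else is named, an energy here is an electronic energy at ωB97M-V/def2-TZVP on geometries from B3LYP-D3(BJ)/def2-SVP in the gas phase and a barrier is counted from the separated molecules. The calculation gives a barrier of 14.5 kcal/mol in electronic energy above the separated molecules at ωB97M-V/def2-TZVP//B3LYP-D3(BJ)/def2-SVP in the gas phase. The blind forecast of 19.0 kcal/mol for the barrier in electronic energy above the separated molecules at ωB97M-V/def2-TZVP//B3LYP-D3(BJ)/def2-SVP in the gas phase turned out 4.5 kcal/mol too high.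

That is one number for the saddle point, and you can quote others. Next comes a barrier of 16.6 kcal/mol in electronic energy with zero-point energy above the separated molecules at ωB97M-V/def2-TZVP//B3LYP-D3(BJ)/def2-SVP in the gas phase. What about enthalpy? Here you have a barrier of 15.6 kcal/mol in enthalpy above the separated molecules at ωB97M-V/def2-TZVP//B3LYP-D3(BJ)/def2-SVP in the gas phase. And free energy? That step brings a barrier of 30.0 kcal/mol in free energy (harmonic, 1 atm) above the separated molecules at ωB97M-V/def2-TZVP//B3LYP-D3(BJ)/def2-SVP in the gas phase. Turn to the low modes, and you find a barrier of 30.6 kcal/mol in free energy (low modes after Grimme, 1 atm) above the separated molecules at ωB97M-V/def2-TZVP//B3LYP-D3(BJ)/def2-SVP in the gas phase.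

What is a standard state? It fixes the concentration to which a free energy refers, and for dissolved molecules that is a fixed molar concentration in place of a fixed gas pressure. Under that state you find a barrier of 28.1 kcal/mol in free energy (harmonic, 1 M) above the separated molecules at ωB97M-V/def2-TZVP//B3LYP-D3(BJ)/def2-SVP in the gas phase. Beside it stands a barrier of 28.7 kcal/mol in free energy (low modes after Grimme, 1 M) above the separated molecules at ωB97M-V/def2-TZVP//B3LYP-D3(BJ)/def2-SVP in the gas phase.

Where does the count start? So far it has started from the separated molecules, but the reactant end of the path is a minimum of its own. From there you get a barrier of 16.9 kcal/mol in electronic energy above the complex of the two partners at ωB97M-V/def2-TZVP//B3LYP-D3(BJ)/def2-SVP in the gas phase. In free energy, that same zero carries a barrier of 21.3 kcal/mol in free energy (harmonic, 1 atm) above the complex of the two partners at ωB97M-V/def2-TZVP//B3LYP-D3(BJ)/def2-SVP in the gas phase. Counted from the complex of the two partners the barrier in electronic energy at B3LYP-D3(BJ)/def2-SVP in the gas phase is 4.1 kcal/mol higher than counted from the separated molecules. Keep basis-set superposition in mind: with a double-zeta basis, partners that sit close use each other's basis functions, so the complex and the saddle point both come out a few kcal/mol too low relative to the separated molecules.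

Where does the step lead? The step has a reaction energy that comes to -47.7 kcal/mol in electronic energy between the separate, relaxed molecules of the two sides at ωB97M-V/def2-TZVP//B3LYP-D3(BJ)/def2-SVP in the gas phase. The blind forecast of -41.0 kcal/mol for the reaction energy in electronic energy between the separate, relaxed molecules of the two sides at ωB97M-V/def2-TZVP//B3LYP-D3(BJ)/def2-SVP in the gas phase turned out 6.7 kcal/mol too high. The path has a reaction energy that comes to -43.8 kcal/mol in electronic energy between the minima at the two ends of the path at ωB97M-V/def2-TZVP//B3LYP-D3(BJ)/def2-SVP in the gas phase. The same path also has a reaction energy that comes to -41.7 kcal/mol in electronic energy between the minima at the two ends of the path at B3LYP-D3(BJ)/def2-SVP in the gas phase.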